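Start with what the drawing alone shows. One partner is `[C-:8]#[O+:6]`, two atoms, C8 carrying the formal negative charge and O6 the formal positive one. The other is `[H]/N=[CH:7]\[NH:4]N`. Its carbon C7 bears one hydrogen, a double bond to an imine nitrogen that carries its own hydrogen, and a single bond to N4. N4 in turn bears one hydrogen and an amino group. In the product `[H]/N=[CH:7]\[C:8](=[O:6])[NH:4]N` the atom C8 stands between C7 and N4, with O6 drawn as a carbonyl oxygen on it.

The bookkeeping is then short. C8-C7 forms. N4-C8 forms. N4-C7 breaks. The reacting atoms C7, C8 and N4 make a ring of three atoms at the transition state. All else in the drawing keeps its connections.

What has to be known, and cannot be read from a drawing? Where do the three atoms stand at the start of the stretch in which the bonds change, and what has the energy come to there? How high is the top, and where on the stretch does it lie? Do the two new bonds to C8 change together or one after the other? Where do the atoms stand at the far end?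

Two conventions are needed for any of this to mean something. For the energies, the level is B3LYP-D3(BJ)/def2-SVP in the gas phase and the energies are given in electronic energy, unless something else is named; a barrier is counted from the complex of the two partners. For the bonds, by bond order is meant the Wiberg bond order in the IAO basis, by charge the IAO charge.

Now the reactant end. The things to look at are the two distances from C8 to its future neighbours and the state of the bond between those neighbours. In the computed path, 1% into the stretch of the path in which the bonds change, the electronic energy at B3LYP-D3(BJ)/def2-SVP in the gas phase stands at 11.8 kcal/mol above the complex of the two partners; C8-C7 is 2.33 Å long (bond order 0.06), N4-C8 is 2.40 Å long (0.08), N4-C7 is 1.39 Å long (1.10).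

Next comes the top itself. Where is it? According to the calculation, the transition state comes at 50% of the stretch of the path in which the bonds change. How high is it? The path's own summit corresponds to a barrier in electronic energy above the complex of the two partners at B3LYP-D3(BJ)/def2-SVP in the gas phase that comes to 64.3 kcal/mol. A sceptic asks whether a second method on the same geometry gives another figure, and the single-point energy yields a barrier in electronic energy above the complex of the two partners at ωB97M-V/def2-TZVP//B3LYP-D3(BJ)/def2-SVP in the gas phase that comes to 72.7 kcal/mol.

Then the question of sequence for the two bonds that C8 makes. Does the carbon or the nitrogen get hold of it sooner? Followed by bond order, along the path N4-C8 lags behind C8-C7.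

What remains is the product end. The points to check there are whether C8 is held on both sides and how far apart C7 and N4 have come. At the close, 100% into the stretch of the path in which the bonds change, the electronic energy at B3LYP-D3(BJ)/def2-SVP in the gas phase stands at 8.8 kcal/mol above the complex of the two partners; C8-C7 is 1.52 Å long (bond order 0.93), N4-C8 is 1.41 Å long (1.08), N4-C7 is 2.26 Å long (0.03).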